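Here is the reaction as drawn: `N#Cc1cccc([C@@H:7]2[CH:1]=[CH:4][CH:9]=[CH:6]2)c1>>N#Cc1cccc([C:7]2=[CH:1][CH:4]=[CH:9][CH2:6]2)c1`. Start with what sits on the reacting atoms. C7 has four neighbours: the hydrogen H7, a carbon of the benzene ring, and the ring carbons C1 and C6. The benzene ring carries a cyano group meta to that attachment. C1 and C6 flank C7 and each bear one hydrogen, and with C4 and C9 they complete a ring of five carbons. That ring is a cyclopentadiene. On the left, C1-C4 and C9-C6 are its two double bonds, C4-C9 is the single bond between them, and C7 is the one saturated carbon of the ring.

On the right, the benzene ring and its cyano group are drawn the same, and the benzene ring still stands on C7. C7 now has no hydrogen and is joined to C1 by a double bond. C6 holds the former H7 beside its own hydrogen and is now the saturated carbon of the ring, a methylene carbon. Both sides hold the same atoms, and neither drawing has a formal charge.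

Reading across the arrow, one bond breaks and one forms, both at H7. H7-C7 breaks and H7-C6 forms in the same step, so one hydrogen passes from a ring carbon to its neighbour in the ring. C7-C1 rises to a double bond and C4-C9 rises to a double bond. C1-C4 drops to a single bond and C9-C6 drops to a single bond. The pair of double bonds has therefore moved one position round the ring. How high is the barrier to that passage of H7?

Energies are electronic, at B3LYP-D3(BJ)/def2-SVP; the barrier is counted from the minimum at the reactant end of the path; each number in a solvent rests on single points at the gas-phase geometries and is set against the gas phase; 0.5 kcal/mol or less counts as about the same. In the calculation, the shift of H7 from C7 to C6 has a barrier of 23.5 kcal/mol in the gas phase. C6 and C7 stay joined by a single bond on both sides of the arrow. The conductor-like model lowers the barrier by 1.0 kcal/mol in acetonitrile and lowers it by 0.5 kcal/mol in toluene: the second counts as about the same as in the gas phase. SMD lowers the barrier by 1.8 kcal/mol in acetonitrile and lowers it by 0.8 kcal/mol in toluene. Between the conductor-like model and SMD the barrier differs most for acetonitrile: by 0.8 kcal/mol, SMD's being the lower. Charges are IAO charges. The named atoms are H7 and the ring carbons C7, C1, C4, C9 and C6: at them H7-C7 breaks, H7-C6 forms, C7-C1 and C4-C9 rise to double bonds, and C1-C4 and C9-C6 drop to single bonds. Signs aside, the named atoms bear 0.19 e more charge at the transition state than at the reactant end of the path. Of every 100 steps computed alike whose named atoms bear over 0.10 e more charge, signs aside, at the transition state, acetonitrile in the conductor-like model lowers the barrier in 64, leaves it about the same in 20 and raises it in 16: this step is one of the 64 with the lower barrier; in SMD acetonitrile lowers this step's barrier.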